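`C1CC1[N+:4](=[CH2:1])[O-:7].Brc1ccc([C:3]#[CH:5])cc1`

I start with the ring of reacting atoms at the saddle point: five atoms, C1, N4, O7, C5 and C3. Now the reaction as drawn: `C1CC1[N+:4](=[CH2:1])[O-:7].Brc1ccc([C:3]#[CH:5])cc1>>Brc1ccc([C:3]2=[CH:5][O:7][N:4](C3CC3)[CH2:1]2)cc1`. As drawn, from left to right, this step is a 1,3-dipolar cycloaddition of a nitrone to an alkyne.

I read the left side. C1 is a methylene end, double-bonded to N4. N4 also carries O7 and the cyclopropyl group. In the other molecule, C3 and C5 share a triple bond. C3 holds the aryl group with the bromine, and C5 holds one hydrogen.

Now the right side. Two bonds form: C1-C3 and O7-C5. C1-N4 drops to a single bond. C3-C5 is a double bond in the product. The product holds a five-membered ring of C1, C3, C5, O7 and N4.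

The saddle point and the minima on both sides were optimised at B3LYP-D3(BJ)/def2-SVP in the gas phase. Every other level here is a single point on those geometries. Three questions are open. How high is the barrier at each level? What is the reaction energy at each? How far does each barrier lie from the value at the geometry's own level?

I need a convention for the energies. Unless something else is named, barriers are counted from the separated molecules and given in electronic energy, in the gas phase, at B3LYP-D3(BJ)/def2-SVP.

I begin with a barrier of 10.1 kcal/mol at B3LYP-D3(BJ)/def2-SVP in the gas phase, in electronic energy, above the separated molecules. One other basis set brings a barrier of 9.3 kcal/mol at B3LYP-D3(BJ)/6-31G(d)//B3LYP-D3(BJ)/def2-SVP in the gas phase, in electronic energy, above the separated molecules. A third basis set brings a barrier of 14.3 kcal/mol at B3LYP-D3(BJ)/def2-TZVP//B3LYP-D3(BJ)/def2-SVP in the gas phase, in electronic energy, above the separated molecules. I change the functional now, and the calculation has a barrier of 11.8 kcal/mol at M06-2X/6-31G(d)//B3LYP-D3(BJ)/def2-SVP in the gas phase, in electronic energy, above the separated molecules. One more functional brings a barrier of 8.4 kcal/mol at PBE0-D3(BJ)/def2-SVP//B3LYP-D3(BJ)/def2-SVP in the gas phase, in electronic energy, above the separated molecules. Its other basis set brings a barrier of 12.0 kcal/mol at PBE0-D3(BJ)/def2-TZVP//B3LYP-D3(BJ)/def2-SVP in the gas phase, in electronic energy, above the separated molecules.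

Now I turn to the two ends of the path, taking the levels in the same order. I begin with a reaction energy of -50.6 kcal/mol at B3LYP-D3(BJ)/def2-SVP in the gas phase, in electronic energy, between the separate, relaxed molecules of the two sides. The next level brings a reaction energy of -52.6 kcal/mol at B3LYP-D3(BJ)/6-31G(d)//B3LYP-D3(BJ)/def2-SVP in the gas phase, in electronic energy, between the separate, relaxed molecules of the two sides. After it stands a reaction energy of -43.9 kcal/mol at B3LYP-D3(BJ)/def2-TZVP//B3LYP-D3(BJ)/def2-SVP in the gas phase, in electronic energy, between the separate, relaxed molecules of the two sides. The change of functional brings a reaction energy of -55.6 kcal/mol at M06-2X/6-31G(d)//B3LYP-D3(BJ)/def2-SVP in the gas phase, in electronic energy, between the separate, relaxed molecules of the two sides. The last functional brings a reaction energy of -58.3 kcal/mol at PBE0-D3(BJ)/def2-SVP//B3LYP-D3(BJ)/def2-SVP in the gas phase, in electronic energy, between the separate, relaxed molecules of the two sides. Its other basis set brings a reaction energy of -53.1 kcal/mol at PBE0-D3(BJ)/def2-TZVP//B3LYP-D3(BJ)/def2-SVP in the gas phase, in electronic energy, between the separate, relaxed molecules of the two sides.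

The third question remains, and I take the barriers one level at a time. I open with the second basis set. From B3LYP-D3(BJ)/def2-SVP to B3LYP-D3(BJ)/6-31G(d)//B3LYP-D3(BJ)/def2-SVP the barrier, counted from the separated molecules, moves by 0.8 kcal/mol: the two values count as about the same; both barriers are in electronic energy in the gas phase. On to the third basis set. From B3LYP-D3(BJ)/def2-SVP to B3LYP-D3(BJ)/def2-TZVP//B3LYP-D3(BJ)/def2-SVP the barrier, counted from the separated molecules, rises by 4.2 kcal/mol; both barriers are in electronic energy in the gas phase. Then the change of functional. From B3LYP-D3(BJ)/def2-SVP to M06-2X/6-31G(d)//B3LYP-D3(BJ)/def2-SVP the barrier, counted from the separated molecules, rises by 1.7 kcal/mol; both barriers are in electronic energy in the gas phase. I close with the last functional and its two basis sets. From B3LYP-D3(BJ)/def2-SVP to PBE0-D3(BJ)/def2-SVP//B3LYP-D3(BJ)/def2-SVP the barrier, counted from the separated molecules, falls by 1.7 kcal/mol; both barriers are in electronic energy in the gas phase. From B3LYP-D3(BJ)/def2-SVP to PBE0-D3(BJ)/def2-TZVP//B3LYP-D3(BJ)/def2-SVP the barrier, counted from the separated molecules, rises by 1.9 kcal/mol; both barriers are in electronic energy in the gas phase.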